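You start with the bonds that have to be made and broken in `CS[C:3](=[S:1])[O:2][CH2:9][CH2:8]C(F)(F)F>>CS[C:3]([SH:1])=[O:2].FC(F)(F)[CH:8]=[CH2:9]`: H8-S1 forms, H8-C8 breaks and C9-O2 breaks. As drawn, from left to right, this step is a Chugaev elimination. What do you have on the left? A single molecule, a xanthate ester. Its central carbon, C3, has three partners: S1 through a double bond, O2 through a single bond, and the sulfur of a methylthio group. O2 is bonded to the methylene carbon C9, and C9 is bonded to C8, a second methylene carbon. C8 carries H8, one further hydrogen and the trifluoromethyl group. What do you have on the right? Two molecules. One contains C3, which now carries O2 through a double bond, S1 through a single bond, and the methylthio group; S1 bears the former H8 as a thiol group. The other is an alkene, with the trifluoromethyl group on C8 and C9 as its methylene end. And the atoms that stay bonded to each other? C8-C9 rises to a double bond, O2-C3 rises to a double bond, and C3-S1 drops to a single bond. At the transition state, the reacting atoms form a ring of six atoms. A reaction energy is the difference between the separate, relaxed molecules of the two sides; all energies are electronic energies in the gas phase; the two levels differ in how the energy is computed, not in the structures: the geometries are those of B3LYP-D3(BJ)/def2-SVP. The reaction energy of this step is 12.3 kcal/mol at B3LYP/def2-SVP, 17.1 kcal/mol at B3LYP-D3(BJ)/def2-SVP; the shift is +4.8 kcal/mol. Over 148 counted steps of this class, the same change of level shifts the reaction energy by +7.6 kcal/mol in the median, by +5.4 kcal/mol to +10.0 kcal/mol in eight of ten; this step, one of those counted, lies under that span. With a further step of this class in hand, add 7.6 kcal/mol to its reaction energy at B3LYP/def2-SVP to estimate the one at B3LYP-D3(BJ)/def2-SVP, with a margin of 2.4 kcal/mol, that span's farthest reach from its median; the margin is on the shift between the two levels alone, not on how accurate either level is. This step by the rule: 12.3 kcal/mol plus 7.6 kcal/mol comes to 19.9 kcal/mol; the calculation at B3LYP-D3(BJ)/def2-SVP has 17.1 kcal/mol; the two values lie 2.8 kcal/mol apart, outside the margin.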